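What sits on the reacting atoms in `Fc1ccc(/[CH:5]=[CH:3]/[CH:1]=[CH2:7])cc1.FC(F)[CH:4]=[O:8]>>Fc1ccc([C@@H:5]2[CH:3]=[CH:1][CH2:7][C@@H:4](C(F)F)[O:8]2)cc1`? C5, at one end of the diene chain, carries a fluorophenyl ring, and C7, at the other end, is a bare methylene end. C3 and C1 between them bear hydrogen alone. In the other partner, C4 carries the difluoromethyl group and is double-bonded to O8. The drawn product closes a ring of six atoms, and for that C7-C4 and C5-O8 must form. In the same drawing, C1-C3 rises to a double bond, while C7-C1, C3-C5 and C4-O8 each drop to a single bond.

As drawn, from left to right, this step is a hetero-Diels-Alder reaction of a diene with a heterodienophile.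

What has to be known next is what this costs. The forecaster reasoned that the difluoromethyl group would drain electron density from C4 and that the aryl ring would push density through the diene toward C7. It expected the resulting charge transfer to lower the barrier. It also reasoned that the diene would have to adopt its s-cis form and turn the aryl group partly out of conjugation. And what of the overall energy? The forecaster reasoned that two pi bonds would be traded for two sigma bonds, one of them a strong carbon-oxygen bond. It expected the lost conjugation at C5 and some cost in the new ring to trim that gain.

Before any energy can be quoted, the terms of the count need fixing: here the level is ωB97M-V/def2-TZVP//B3LYP-D3(BJ)/def2-SVP in the gas phase, energies are told in electronic energy and a barrier is measured from the separated molecules, save where something else is named. How high is the climb? The calculation finds a barrier that comes to 16.8 kcal/mol in electronic energy above the separated molecules at ωB97M-V/def2-TZVP//B3LYP-D3(BJ)/def2-SVP in the gas phase. The blind forecast of 19.0 kcal/mol for the barrier in electronic energy above the separated molecules at ωB97M-V/def2-TZVP//B3LYP-D3(BJ)/def2-SVP in the gas phase came out 2.2 kcal/mol too high.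

From where was that counted? The same saddle point also has a barrier that comes to 17.1 kcal/mol in electronic energy above the complex of the two partners at ωB97M-V/def2-TZVP//B3LYP-D3(BJ)/def2-SVP in the gas phase. How far apart do the two zeros lie? Counted from the complex of the two partners the barrier in electronic energy at B3LYP-D3(BJ)/def2-SVP in the gas phase is 3.4 kcal/mol higher than counted from the separated molecules. One caution: in a basis of this size each partner borrows the other's basis functions once the two are close, which lowers the complex and the transition state by a few kcal/mol against the separated molecules (basis-set superposition).

What happens when the structures stay fixed and the method changes? Keeping the structures of the saddle point and of the minima on both sides as B3LYP-D3(BJ)/def2-SVP gave them, the barrier in electronic energy above the separated molecules in the gas phase is 10.8 kcal/mol at B3LYP-D3(BJ)/def2-SVP, 10.1 kcal/mol at B3LYP-D3(BJ)/6-31G(d), 13.0 kcal/mol at M06-2X/6-31G(d), 9.0 kcal/mol at PBE0-D3(BJ)/def2-SVP and 16.8 kcal/mol at ωB97M-V/def2-TZVP. Each shift can be taken from the level of the geometry. For the first pair, going from B3LYP-D3(BJ)/def2-SVP to B3LYP-D3(BJ)/6-31G(d)//B3LYP-D3(BJ)/def2-SVP, in electronic energy in the gas phase, moves the barrier, counted from the separated molecules, by 0.7 kcal/mol: the two values count as about the same. Next in line, going from B3LYP-D3(BJ)/def2-SVP to M06-2X/6-31G(d)//B3LYP-D3(BJ)/def2-SVP, in electronic energy in the gas phase, raises the barrier, counted from the separated molecules, by 2.2 kcal/mol. The remaining comparison is this one: going from B3LYP-D3(BJ)/def2-SVP to PBE0-D3(BJ)/def2-SVP//B3LYP-D3(BJ)/def2-SVP, in electronic energy in the gas phase, lowers the barrier, counted from the separated molecules, by 1.8 kcal/mol.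

What of a surrounding medium? The barrier, counted from the separated molecules, moves by 0.3 kcal/mol on the way from the gas phase into a conductor-like polarizable continuum model of acetonitrile, at B3LYP-D3(BJ)/def2-SVP, in electronic energy: the two values count as about the same; the barrier, counted from the separated molecules, moves by 0.4 kcal/mol on the way from the gas phase into the SMD (solvation model based on density) continuum model of acetonitrile, at B3LYP-D3(BJ)/def2-SVP, in electronic energy: the two values count as about the same. The second medium needs the same question. The barrier, counted from the separated molecules, moves by 0.2 kcal/mol on the way from the gas phase into a conductor-like polarizable continuum model of toluene, at B3LYP-D3(BJ)/def2-SVP, in electronic energy: the two values count as about the same; the barrier, counted from the separated molecules, moves by 0.4 kcal/mol on the way from the gas phase into the SMD (solvation model based on density) continuum model of toluene, at B3LYP-D3(BJ)/def2-SVP, in electronic energy: the two values count as about the same.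

Where does the step lead? The step has a reaction energy that comes to -31.7 kcal/mol in electronic energy between the separate, relaxed molecules of the two sides at ωB97M-V/def2-TZVP//B3LYP-D3(BJ)/def2-SVP in the gas phase. The blind forecast of -24.0 kcal/mol for the reaction energy in electronic energy between the separate, relaxed molecules of the two sides at ωB97M-V/def2-TZVP//B3LYP-D3(BJ)/def2-SVP in the gas phase came out 7.7 kcal/mol too high. The path has a reaction energy that comes to -29.7 kcal/mol in electronic energy between the minima at the two ends of the path at ωB97M-V/def2-TZVP//B3LYP-D3(BJ)/def2-SVP in the gas phase. The same path shows a reaction energy that comes to -25.3 kcal/mol in electronic energy between the minima at the two ends of the path at B3LYP-D3(BJ)/def2-SVP in the gas phase.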